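A: Start with what the forecaster thought on seeing the structures. The drawing is `CC/[N:4]=[C:3](\C)[N:9](C)[C:1](=O)c1ccoc1>>CC[N:4](/[C:3](C)=[N:9]/C)[C:1](=O)c1ccoc1`.

A: The step drawn here, read from left to right, is a 1,3-shift of an acyl group between the two nitrogens of an amidine.

A: C1 is the carbonyl carbon and carries the furan ring. C1-N9 breaks and C1-N4 forms, while N9-C3 rises to a double bond and C3-N4 drops to a single bond. N4 carries an ethyl group and N9 a methyl group. The forecaster thought the two nitrogens nearly equivalent.

B: What did that imply for the saddle point?

A: It reasoned that reactant and product should be close in energy, and that the transition state should be central.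

B: Would the ethyl group disturb that?

A: The forecaster judged that the ethyl group would make N4 a slightly better nucleophile. It also expected a slightly less comfortable product, and it concluded that the two effects would nearly cancel.

B: What lengths came from that?

A: The forming C1-N4 bond was expected to be slightly longer than the breaking C1-N9 bond. Both should lie well beyond a normal amide bond and well short of a nonbonded contact.

B: And the height of the barrier?

A: The forecaster argued that the cyclic arrangement of N4, C3, N9 and C1 would cost energy, and that the lost amide conjugation between C1 and N9 would cost more. The forecaster assumed that the lone pair on N4 would offset part of that, and, probably mistakenly, that the furan ring would make C1 more electrophilic; π donation from this electron-rich ring in fact tends to make C1 less so.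

B: Now the calculation. Which distance comes up for inspection?

A: The breaking bond begins with a C1-N9 distance of 1.40 Å at the reactant end of the path. Next comes a C1-N9 distance of 1.66 Å at the transition state. The forecast of 1.64 Å for C1-N9 came out 0.02 Å too short, which counts as a hit.

B: And the forming bond?

A: The optimised product end has a C1-N4 distance of 1.40 Å at the product end of the path. The saddle point region has a C1-N4 distance of 1.73 Å at the transition state. The forecast of 1.68 Å for C1-N4 came out 0.05 Å too short, which counts as a hit.

B: How is the electron count shared out along the way?

A: By bond order is meant the Wiberg bond order in the IAO basis, by charge the IAO charge, at B3LYP-D3(BJ)/def2-SVP. The calculation puts a charge of 0.42 e on C1 at the reactant end of the path, and then a charge of 0.44 e on C1 at the transition state. On the nitrogen that receives the acyl group there is a charge of -0.30 e on N4 at the reactant end of the path, and then a charge of -0.24 e on N4 at the transition state. The nitrogen that releases it has a charge of -0.19 e on N9 at the reactant end of the path, and then a charge of -0.22 e on N9 at the transition state.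

B: How far have the bonds come?

A: The saddle point carries a bond order of 0.57 for C1-N4 and a bond order of 0.65 for C1-N9. The two amidine bonds show a bond order of 1.39 for N9-C3 and a bond order of 1.44 for C3-N4. C1-N4 has made 51% of its change in bond order, and C1-N9 has made 42% of its change in bond order. The two forming and breaking bonds have made 47% of their change in bond order on average, with a synchronicity of 0.91 at the transition state. The blind forecast that the transition state would be central holds: the saddle point is central.

B: Then the energies. What convention do they follow?

A: Barriers are counted from the reactant at its lowest located minimum; unless something else is named they are given in enthalpy, in the gas phase, at ωB97M-V/def2-TZVP//B3LYP-D3(BJ)/def2-SVP. Between the two ends of the step, the computed balance is a reaction energy in enthalpy between the separate, relaxed molecules of the two sides at ωB97M-V/def2-TZVP//B3LYP-D3(BJ)/def2-SVP in the gas phase that comes to -0.5 kcal/mol.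

B: What does a surrounding continuum do to the climb?

A: Going from the gas phase to a conductor-like polarizable continuum model of toluene at B3LYP-D3(BJ)/def2-SVP, in electronic energy, lowers the barrier, counted from the reactant at its lowest located minimum, by 1.9 kcal/mol. Then, going from the gas phase to a conductor-like polarizable continuum model of acetonitrile at B3LYP-D3(BJ)/def2-SVP, in electronic energy, lowers the barrier, counted from the reactant at its lowest located minimum, by 3.7 kcal/mol.

B: And the climb itself, across the methods?

A: On the geometries optimised at B3LYP-D3(BJ)/def2-SVP, the saddle point's and those of the minima on both sides, the barrier in enthalpy above the reactant at its lowest located minimum in the gas phase comes to 27.8 kcal/mol at B3LYP-D3(BJ)/def2-SVP, 28.1 kcal/mol at B3LYP/6-31G(d), 28.3 kcal/mol at B3LYP-D3(BJ)/def2-TZVP, 30.1 kcal/mol at M06-2X/6-311+G(d,p) and 28.5 kcal/mol at ωB97M-V/def2-TZVP. The blind forecast of 28.0 kcal/mol for the barrier in enthalpy above the reactant at its lowest located minimum at ωB97M-V/def2-TZVP//B3LYP-D3(BJ)/def2-SVP in the gas phase came out 0.5 kcal/mol too low, which counts as a hit.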